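The ring of atoms in which the bonds change, five of them at the saddle point, is assembled from the two molecules of this reaction: `C=C[C:1]#[N+:5][O-:9].COC(=O)[C:7]#[C:3]C(F)(F)F>>C=C[c:1]1[n:5][o:9][c:7](C(=O)OC)[c:3]1C(F)(F)F`. The step drawn here, read from left to right, is a 1,3-dipolar cycloaddition of a nitrile oxide to an alkyne.

One molecule, `C=C[C:1]#[N+:5][O-:9]`, contributes three of the reacting atoms as a chain: C1, N5 and O9. C1 is joined by a triple bond to N5, which carries a formal positive charge, and N5 is singly bonded to O9, which carries a formal negative charge. C1 also bears a vinyl group, whose double bond is drawn the same on both sides of the arrow. The other molecule, `COC(=O)[C:7]#[C:3]C(F)(F)F`, contributes the remaining two atoms, C7 and C3, joined by a triple bond. Neither of these carbons bears a hydrogen: C7 carries a methyl ester group through its carbonyl carbon, and C3 carries a trifluoromethyl group. The two ends of the alkyne therefore differ, and neither group changes as drawn.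

Two bonds form. C1-C3 joins the nitrile oxide carbon to the alkyne carbon bearing the trifluoromethyl group, and O9-C7 joins the oxygen to the alkyne carbon bearing the ester group. Read in its alternating form, the product has C1-N5 dropped to a double bond and C3-C7 dropped to a double bond. The drawing shows the pairing of O9 with C7 alone; it is silent on the opposite pairing, and it does not say in what sequence the two new bonds appear. What is new in `C=Cc1noc(C(=O)OC)c1C(F)(F)F` is a neutral five-membered isoxazole ring, whose three carbons keep the vinyl, trifluoromethyl and ester groups they brought with them.

Counted from the separated molecules; in this class two molecules meet at the saddle point; all at B3LYP-D3(BJ)/def2-SVP, geometries and harmonic frequencies too, as ideal gases at 298.15 K and 1 atm each. A Gibbs free energy of activation adds to the electronic barrier the changes in zero-point energy, thermal enthalpy and, times minus the temperature, entropy. In electronic energy 5.9 kcal/mol, in free energy 20.1 kcal/mol: this reaction's correction comes to +14.2 kcal/mol. The entropy term alone comes to +13.9 kcal/mol: at the saddle point two molecules move as one unit, and free motion has turned into vibration. In the 118 reactions counted for this class the median correction is +13.4 kcal/mol, four in five from +11.8 kcal/mol to +15.2 kcal/mol; here it lies inside that range. A margin of 1.8 kcal/mol around the electronic barrier plus 13.4 kcal/mol took in at least four in five of these reactions: keep it for a further reaction. For this reaction the sum is 19.3 kcal/mol, the computed barrier 20.1 kcal/mol: a gap of 0.8 kcal/mol, inside the margin.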